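The bonds to make and break are spelled out by the labels in `CCOC[CH2:9][OH:3]>>CCOC[CH:9]=[O:3].[H][H]`. The steps classed with this one are steps that start from one molecule, taken from two public data sets and computed anew; they share one pattern of bonds with it: a hydrogen-hydrogen bond forms, a carbon-hydrogen bond breaks, a hydrogen-oxygen bond breaks and a carbon-oxygen single bond becomes a double bond. For the class it counts which bonds change and which of them share an atom, nothing else in the molecule; no member has more than 9 non-hydrogen atoms.

Here C9-H9 breaks, O3-H3 breaks and H9-H3 forms, and C9-O3 rises to a double bond. The reactant `CCOC[CH2:9][OH:3]` is a primary alcohol with an ether oxygen in its chain: an ethyl group stands on that oxygen, and a methylene carbon stands between the oxygen and C9. C9 is the carbinol carbon. It bears H9, a second hydrogen, O3 and that methylene carbon. O3 bears C9 and H3. The two hydrogens that have to pair up sit on neighbouring atoms, one on the carbon and one on the oxygen. No base, acid or metal stands in the reaction, and every atom is drawn uncharged. At the saddle point the reacting atoms C9, O3, H3 and H9 form a ring of four atoms. New in the product `CCOC[CH:9]=[O:3]` is the aldehyde group: C9 now bears a double bond to O3 and a single hydrogen, and O3 bears no hydrogen. The other product, `[H][H]`, is a hydrogen molecule made of H3 and H9.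

Both barriers count from the minimum at the reactant end of the path, at B3LYP-D3(BJ)/def2-SVP, with geometries and harmonic frequencies of that level, as an ideal gas at 298.15 K and 1 atm; in this class one molecule passes through the saddle point. A free energy of activation holds more than the electronic barrier: the changes in zero-point energy and thermal enthalpy, and the entropy change times minus the temperature. This step's barrier goes from 89.8 kcal/mol in electronic energy to 84.0 kcal/mol in free energy: by -5.8 kcal/mol. 102 steps counted for the class: a median correction of -5.9 kcal/mol, four in five between -6.9 kcal/mol and -5.4 kcal/mol; this step's correction lies inside that range. Taking 5.9 kcal/mol off the electronic barrier of each of these steps gave the one in free energy to within 1.0 kcal/mol in at least four cases in five: the margin to keep. Applied here the rule yields 83.9 kcal/mol, the calculation 84.0 kcal/mol; that leaves 0.1 kcal/mol, which is inside the margin.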